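`C=C(C(=O)O)[NH:3]C.[N:1]#[N:8]`

Two bonds have to be made, N3-N1 and N8-H3, and one has to be broken, N3-H3. The amine `C=C(C(=O)O)[NH:3]C` carries on N3 a methyl group, the hydrogen H3 and a vinyl carbon that also bears the carboxylic acid group. Its partner is dinitrogen, `[N:1]#[N:8]`. In the product `C=C(C(=O)O)[N:3](C)/[N:1]=[N:8]\[H]` N3 is bonded to N1, the former H3 sits on N8, and the N1-N8 link is drawn as a double bond where the reactant has a triple bond.

The four atoms N3, N1, N8 and H3 are all that takes part. At the transition state they form a ring of four atoms. Three questions are open. How do the hydrogen's two bonds change relative to each other? Where on the path does the transition state lie, and what do the three bonds look like there? How high is it?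

A word on the measures is needed for any of this: charges are IAO charges and bond orders are Wiberg bond orders in the IAO basis.

The hydrogen comes up as the opening question. H3 leaves one nitrogen and arrives at another, and in the calculation along the path N3-H3 and N8-H3 change together.

Is there a resting place anywhere between the two ends? According to the computed profile, the path runs in two stages through a single transition state, with no minimum between them.

Now the energy scale. For everything below, the level is B3LYP-D3(BJ)/def2-SVP in the gas phase and the energies are given in electronic energy, unless something else is named; a barrier is counted from the complex of the two partners.

The place to look next is the top of the path. There the hydrogen stands between N3 and N8, and the distance from N3 to N1 tells how things stand with the heavy-atom bond: 19% into the stretch of the path in which the bonds change, the electronic energy at B3LYP-D3(BJ)/def2-SVP in the gas phase stands at 88.4 kcal/mol above the complex of the two partners; N8-H3 is 1.15 Å long (bond order 0.62), N3-N1 is 2.02 Å long (0.54), N3-H3 is 1.66 Å long (0.27).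

How high is that? The path's own top corresponds to an 88.4 kcal/mol barrier in electronic energy above the complex of the two partners at B3LYP-D3(BJ)/def2-SVP in the gas phase. Single-point energies on the same geometries give a 99.1 kcal/mol barrier in electronic energy above the complex of the two partners at ωB97M-V/def2-TZVP//B3LYP-D3(BJ)/def2-SVP in the gas phase.

Where does the transition state stand in terms of the bond changes themselves? The answer from the bond orders is that judged by how far the bond changes have come, the transition state is late.

What remains to be seen beyond the top? The thing to watch is the separation of N3 and N1, beside the distance of H3 from the nitrogen it came from and the energy that goes with them. A point near the middle of the stretch serves for this: 49% into the stretch of the path in which the bonds change, the electronic energy at B3LYP-D3(BJ)/def2-SVP in the gas phase stands at 71.4 kcal/mol above the complex of the two partners; N8-H3 is 1.05 Å long (bond order 0.86), N3-N1 is 1.56 Å long (0.88), N3-H3 is 2.18 Å long (0.05).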